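`[C@@H]1(C[C@@H:1](C)[N:3]([C@H:7]1CO[C@H]1CC[C@@H](c2cc(ccc2)F)CC1)[C:5]([O:6][CH3:2])=[O:4])NS(=O)(C)=O`

The molecule is built on a five-membered ring of four carbons and the nitrogen N3. From its ring carbon C7, a methylene and an ether oxygen lead to a six-membered carbocycle, and the carbon opposite that oxygen carries a fluorophenyl ring.

`[C@@H]1(C[C@@H:1](C)[N:3]([C@H:7]1CO[C@H]1CC[C@@H](c2cc(ccc2)F)CC1)[C:5]([O:6][CH3:2])=[O:4])NS(=O)(C)=O`

The ring carbon C1 bears a methyl group, and the ring carbon bonded to C7 on its other side bears a methanesulfonyl amino group. The bond that turns is C5-N3, which joins the ring nitrogen to the carbonyl carbon of a methyl carbamate. The step is a rotation around the carbon-nitrogen bond in a carbamate. On N3 stand the ring carbons C1 and C7, and on C5 stand the carbonyl oxygen O4 and the methoxy oxygen O6, which carries the methyl carbon C2. The structures and energies come from OrbMol v2 (a neural network potential).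

The forecaster read C5-N3 as a carbamate bond with partial double-bond character, because the lone pair on N3 fed into the carbonyl. Turning the bond had to break that overlap, and N3 was expected to pyramidalise at the transition state while the axis stretched. Donation from O6 competed with that of N3, which placed the barrier below that of an amide. The substituted ring carbons C1 and C7 crowded the planar start against O4 and the methoxy group, and the forecaster let the relief at the saddle point trim the barrier slightly, while the loss of any contact between the carbonyl oxygen and the sulfonamide hydrogen added a little back. For the end-minus-start energy, the forecaster noted that the two forms differed only in which flanking carbon faced O4. At the start O4 lay on the side of C7, near the sulfonamide-bearing part of the ring, where it could accept a hydrogen bond, whereas the flip sent it towards C1 and placed the methoxy group against the larger arm on C7, so the final form was judged somewhat less stable.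

The potential aims to copy ωB97M-V with def2-TZVPD. The side of O4 is held by C7 at the outset and by C1 at the finish. The torsion angle O4-C5-N3-C1 is about 130° at the outset, 55° at the top and about 5° at the finish. The torsion O4-C5-N3-C7 reads -62° at the top, against about -15° at the outset and about -115° at the finish. At the top both groups on N3 lean toward O4, one on each face of the carbonyl plane. C5-N3 moves from 1.36 Å at the outset to 1.42 Å at the top and to 1.38 Å at the finish. The guess for the axis at the transition state, 1.44 Å, was 0.02 Å too long. The angle sum at N3 is 352° at the outset, about 330° at the top and 339° at the finish. At the top C5-O6 reads 1.33 Å; it is 1.34 Å at the outset and 1.34 Å at the finish. C5-O4 runs from 1.22 Å through 1.21 Å at the top to 1.22 Å. The twist about O6-C5 (zero when flat) goes from about 5° at the outset to about 0° at the top and to about 10° at the finish.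

The measure is gas-phase electronic energy, from the first minimum. The rotation passes over a 4.3 kcal/mol barrier. One initial conformer stands behind the barrier. For the barrier the forecast came to 15.0 kcal/mol, 10.7 kcal/mol too high. Counted from the start, the final form is 1.7 kcal/mol higher. The final form lies behind a barrier of 2.6 kcal/mol for the way back. On the end minus the start the forecaster gave 1.0 kcal/mol, which is 0.7 kcal/mol too low. Just one of the two ways over the top was computed.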